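Which bonds change in the step `CC(=O)c1ccc([C:1]2=[CH:5][CH:8]=[CH:2][CH2:7][S:4]2)cc1>>CC(=O)c1ccc([C:1](/[CH:5]=[CH:8]\[CH:2]=[CH2:7])=[S:4])cc1`, and what does its barrier tell about a next step of its class?

C1, a ring carbon of the reactant `CC(=O)c1ccc([C:1]2=[CH:5][CH:8]=[CH:2][CH2:7][S:4]2)cc1`, carries a benzene ring whose para position bears an acetyl group, and it is bonded to S4 on one side and to C5 on the other. S4, the one heteroatom of the six-membered ring, has C1 and the methylene carbon C7 as its two neighbours. C7 bears two hydrogens and is joined to C2 on its other side, while C2, C8 and C5 each bear one hydrogen. The ring as drawn holds two double bonds, C1-C5 and C2-C8, linked through the single bond C5-C8.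

The step drawn here, read from left to right, is a six-electron ring opening of a 2H-thiopyran, in which the bond from sulfur to the saturated ring carbon breaks, to an open-chain thiocarbonyl compound with a cis middle double bond.

The bond that breaks is S4-C7, and the six-membered ring is lost with it. S4-C1 rises to a double bond, C7-C2 rises to a double bond, and C8-C5 rises to a double bond. C2-C8 drops to a single bond, and C5-C1 drops to a single bond. In the product `CC(=O)c1ccc([C:1](/[CH:5]=[CH:8]\[CH:2]=[CH2:7])=[S:4])cc1`, S4 now bears C1 alone, C1 bears the aryl ring, the doubly bonded sulfur and the open chain, and C7 is a terminal methylene end.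

The geometries come from B3LYP-D3(BJ)/def2-SVP; the barriers, electronic energies in the gas phase, count from the reactant at its lowest located minimum. This step's barrier reads 27.0 kcal/mol at B3LYP/def2-SVP and 26.9 kcal/mol at B3LYP-D3(BJ)/def2-SVP, a move by -0.1 kcal/mol. The 290 steps of its class computed alike show +0.1 kcal/mol in the median for that change, eight of ten between -0.1 kcal/mol and +0.5 kcal/mol: this step lies at the lower edge of that span. The class's median move, +0.1 kcal/mol, is slight, and the allowance is what counts; the barrier at B3LYP-D3(BJ)/def2-SVP of a next step computed alike is estimated by its barrier at B3LYP/def2-SVP with the class's median added, give or take 0.4 kcal/mol: it held in eight of ten or more of these steps. With no median added, this step's two barriers, 27.0 kcal/mol and 26.9 kcal/mol, are 0.1 kcal/mol apart; the sum with the median, 27.1 kcal/mol, is 0.2 kcal/mol off, within the allowance; on this step the median added makes the miss larger, not smaller. This step is itself among the 290 steps counted.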